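Student: When someone quotes "the barrier" of this rearrangement, which number do they mean?

Tutor: Look at the ring of atoms in which the bonds change. Starting from `CO[C:1](=[CH2:4])[O:5][CH2:2][C:6](c1ccco1)=[CH2:8]`, the chain runs C4, C1, O5, C2, C6, C8, and at the transition state these reacting atoms form a ring of six, in a boat shape. C4-C8 forms and O5-C2 breaks. Around them, C4-C1 drops to a single bond and C1-O5 rises to a double bond. On the other side, C6-C8 drops to a single bond and C2-C6 rises to a double bond. What leaves the ring is the ester `CO[C:1]([CH2:4][CH2:8][C:6](c1ccco1)=[CH2:2])=[O:5]`, with the furyl group still on C6.

That is one saddle point. How high does it stand, and how does the answer depend on the kind of energy one quotes? A convention comes before any value: the level is ωB97M-V/def2-TZVP//B3LYP-D3(BJ)/def2-SVP in the gas phase and the energies are given in electronic energy, unless something else is named; a barrier is counted from the reactant at its lowest located minimum.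

With that settled, the calculation finds a 26.5 kcal/mol barrier in electronic energy above the reactant at its lowest located minimum at ωB97M-V/def2-TZVP//B3LYP-D3(BJ)/def2-SVP in the gas phase.

Zero-point energy is the vibrational energy that a molecule keeps even in its lowest quantum state, and it differs from one structure to another. Once it is included, going from electronic energy to electronic energy with zero-point energy at B3LYP-D3(BJ)/def2-SVP in the gas phase lowers the barrier, counted from the reactant at its lowest located minimum, by 1.4 kcal/mol.

What does the thermal correction add? For this step, going from electronic energy to enthalpy at B3LYP-D3(BJ)/def2-SVP in the gas phase lowers the barrier, counted from the reactant at its lowest located minimum, by 1.7 kcal/mol.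

The free energy is next, and here going from electronic energy to free energy (harmonic, 1 atm) at B3LYP-D3(BJ)/def2-SVP in the gas phase moves the barrier, counted from the reactant at its lowest located minimum, by 0.2 kcal/mol, which counts as about the same.

Soft vibrations can be handled in another way, and with that treatment the saddle point shows a 25.6 kcal/mol barrier in free energy (low modes after Grimme, 1 atm) above the reactant at its lowest located minimum at ωB97M-V/def2-TZVP//B3LYP-D3(BJ)/def2-SVP in the gas phase.

What remains is the standard state, and with the harmonic treatment the computed result is a 26.3 kcal/mol barrier in free energy (harmonic, 1 M) above the reactant at its lowest located minimum at ωB97M-V/def2-TZVP//B3LYP-D3(BJ)/def2-SVP in the gas phase.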